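How much energy stands between the two sides of this one step? Let us put it on the board: `c1cc(cnc1N(c1ncc(F)c(-c2cnn3c2[C@H](CCC3)C)n1)[C:5]([O:7][C:1](C)(C)[CH3:9])=[O:8])N1CCN(C)CC1>>c1(ccc(cn1)N1CCN(C)CC1)N([C:5]([OH:8])=[O:7])c1nc(c(F)cn1)-c1cnn2c1[C@H](CCC2)C.C[C:1](=[CH2:9])C`. The reaction is a loss of isobutene from a tert-butyl carbamate.

We read the left side by its labels. C5 is the carbonyl carbon, with O8 doubly bonded to it and O7 singly bonded, and it sits on a nitrogen that carries two nitrogen-containing rings. O7 is joined to C1, the central carbon of the tert-butyl group, which bears three methyl groups. One of those methyl carbons is C9, and H9 is one of its hydrogens. On the right, the former H9 is bonded to O8, C5 keeps both oxygens, and isobutene is the second product, with C1 and C9 doubly bonded. The two rings on the nitrogen are drawn the same on both sides.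

What has to change, then? O8-H9 forms, O7-C1 breaks and C9-H9 breaks: one bond forms and two break. Around them, C5-O8 falls to a single bond, C5-O7 turns into a double bond, and C1-C9 turns into a double bond.

That leaves us with open questions. At the transition state, does H9 sit nearer to C9 or to O8? How stretched is O7-C1 in that picture? And how far have the bonds around C5 changed?

The bond orders are Wiberg's, computed with GFN2-xTB. We want reference lengths on the board. In the reactant we have O7-C1 at 1.46 Å at the reactant end of the path and a C9-H9 distance of 1.09 Å at the reactant end. In the product we have an O8-H9 distance of 0.98 Å in the path's last minimum. The transition state shows lengths of 1.38 Å for O8-H9 and 2.18 Å for O7-C1 and 1.26 Å for C9-H9. For the same three bonds in that picture we have O8-H9 with a bond order of 0.29, O7-C1 with a bond order of 0.19 and C9-H9 with a bond order of 0.53. Around C5, and between C1 and C9, we have C5-O8 with a bond order of 1.37, C5-O7 with a bond order of 1.48 and C1-C9 with a bond order of 1.38.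

What remains is the height.

Gas-phase electronic energy is meant, measured from the minimum at the start of the path. A neural network potential named OrbMol v2 gave the coordinates and energies. The potential mimics ωB97M-V with def2-TZVPD. A small network taught on like steps at the potential's target DFT level corrected the electronic energies. For this step the calculation yields a barrier that comes to 42.6 kcal/mol. And how does the product side lie? Here we have a reaction energy that comes to 11.9 kcal/mol, between the path's two minima, where the products stay together as one complex. The barrier is that of a single initial conformer. Zero-point energy is left out of the electronic energies, and a hydrogen moves in this step.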